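The question is how far the barrier of the step `O=[N+]([O-])c1ccc(-c2ccc[c:2]([N:8]=[N+:9]=[N-:5])[n:1]2)cc1>>O=[N+]([O-])c1ccc(-c2ccc[c:2]3[n:8][n:9][n:5][n:1]23)cc1` differs from level to level when the geometries stay fixed.

The bond N1-N5 has to be made, and as drawn no bond has to be broken; C2-N8, N8-N9 and N9-N5 are present on both sides, and their orders are what changes. The step drawn here, read from left to right, is an azide-tetrazole ring closure. In the reactant, C2 carries the azide group, a chain of N8, N9 and N5, and C2 is bonded to the ring nitrogen N1. Joining the terminal atom N5 to N1 closes a five-membered ring of C2, N8, N9, N5 and N1, which shares C2 and N1 with the six-membered ring of the reactant. The nitrophenyl group is attached to the other carbon next to N1 and holds none of these bonds.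

The saddle point of this step and the minima on both sides were optimised at B3LYP-D3(BJ)/def2-SVP, and every other level is a single point on those geometries. Two things are open. What does each change of level do to the barrier? How high is the barrier at each level, and what is the reaction energy there?

For the energies, barriers are counted from the reactant at its lowest located minimum; unless something else is named they are given in electronic energy, in the gas phase, at B3LYP-D3(BJ)/def2-SVP. Start with the dispersion term at the level of the geometry. At B3LYP-D3(BJ)/def2-SVP, in electronic energy, the D3(BJ) dispersion term lowers the barrier, counted from the reactant at its lowest located minimum, by 1.1 kcal/mol. Next comes a level with another functional and the same basis set. Set against B3LYP-D3(BJ)/def2-SVP, PBE0-D3(BJ)/def2-SVP//B3LYP-D3(BJ)/def2-SVP moves the barrier, counted from the reactant at its lowest located minimum, by 0.2 kcal/mol, which counts as about the same, both in electronic energy in the gas phase. Then the functional stays and the basis set changes. Set against B3LYP-D3(BJ)/def2-SVP, PBE0-D3(BJ)/def2-TZVP//B3LYP-D3(BJ)/def2-SVP lowers the barrier, counted from the reactant at its lowest located minimum, by 1.2 kcal/mol, both in electronic energy in the gas phase. The last level differs in functional and in basis set. Set against B3LYP-D3(BJ)/def2-SVP, ωB97X-D/6-311+G(d,p)//B3LYP-D3(BJ)/def2-SVP moves the barrier, counted from the reactant at its lowest located minimum, by 0.3 kcal/mol, which counts as about the same, both in electronic energy in the gas phase.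

What remains is the height itself at each level. With the saddle point and the minima on both sides kept as optimised at B3LYP-D3(BJ)/def2-SVP, the barrier in electronic energy above the reactant at its lowest located minimum in the gas phase comes to 21.4 kcal/mol at B3LYP-D3(BJ)/def2-SVP, 22.5 kcal/mol at B3LYP/def2-SVP, 21.6 kcal/mol at PBE0-D3(BJ)/def2-SVP, 20.2 kcal/mol at PBE0-D3(BJ)/def2-TZVP and 21.1 kcal/mol at ωB97X-D/6-311+G(d,p).

Now the reaction energies, taken in the same order of levels. For the step from azide to fused ring, the calculation gives a reaction energy of 4.3 kcal/mol in electronic energy between the separate, relaxed molecules of the two sides at B3LYP-D3(BJ)/def2-SVP in the gas phase. Next in line stands a reaction energy of 5.6 kcal/mol in electronic energy between the separate, relaxed molecules of the two sides at B3LYP/def2-SVP//B3LYP-D3(BJ)/def2-SVP in the gas phase. After it comes a reaction energy of 0.2 kcal/mol in electronic energy between the separate, relaxed molecules of the two sides at PBE0-D3(BJ)/def2-SVP//B3LYP-D3(BJ)/def2-SVP in the gas phase. Then comes a reaction energy of -1.6 kcal/mol in electronic energy between the separate, relaxed molecules of the two sides at PBE0-D3(BJ)/def2-TZVP//B3LYP-D3(BJ)/def2-SVP in the gas phase. The same geometries close the series with a reaction energy of -0.8 kcal/mol in electronic energy between the separate, relaxed molecules of the two sides at ωB97X-D/6-311+G(d,p)//B3LYP-D3(BJ)/def2-SVP in the gas phase.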